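A: Three bonds are made or broken in `c1ccc([C:3]2([C:8](=[O:2])[N-:4][Br:6])CC2)cc1>>c1ccc([C:3]2([N:4]=[C:8]=[O:2])CC2)cc1.[Br-:6]`: C3-N4 forms, while C3-C8 and N4-Br6 break. As drawn, from left to right, this step is a Hofmann rearrangement of an N-haloamide anion to an isocyanate and a halide ion.

B: What sits on those atoms?

A: The reactant carries a three-membered carbon ring and a phenyl ring. C3 is a member of the carbon ring, and it bears the phenyl group and C8. C8 is the carbonyl carbon, double-bonded to O2 and joined to N4. N4 holds Br6 and the formal negative charge.

B: So C3 trades C8 for N4 as a neighbour, and C8-N4 rises to a double bond. Does Br6 leave before C3 reaches N4, or does C3-N4 form first? And does anything stop along the way?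

A: Take the second question first. The path runs in one stage. The saddle point has lengths of 2.05 Å for C3-N4 and 1.69 Å for C3-C8 and 2.57 Å for N4-Br6 at the transition state.

B: How far has each bond come there?

A: For this, the bond orders are of Wiberg's kind, in the IAO basis and the charges are IAO charges, at B3LYP-D3(BJ)/ma-def2-SVP (with p functions on hydrogen). N4-Br6 has covered 65% of the way to its product bond order at the transition state. Next to that, C3-N4 has covered 27% of the way to its product bond order, and C3-C8 has covered 34% of the way to its product bond order. Along the path N4-Br6 changes before C3-N4.

B: And the bonds around C8 at that point?

A: The optimised structure has C8-N4 with a bond order of 1.71 at the transition state and O2-C8 with a bond order of 1.58.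

B: Where does the negative charge go as N4-Br6 opens?

A: The calculation places a charge of -0.11 e on Br6 at the reactant end of the path, beside a charge of -0.71 e on Br6 at the transition state. Its partner has a charge of -0.57 e on N4 at the reactant end of the path, beside a charge of -0.35 e on N4 at the transition state.

B: Where between reactant and product does the saddle point lie?

A: The saddle point is central, and the three forming and breaking bonds have made 42% of their change in bond order on average at the transition state.

B: How high is the climb to it?

A: Here energies are given in electronic energy at PBE0-D3(BJ)/def2-TZVP//B3LYP-D3(BJ)/ma-def2-SVP (with p functions on hydrogen) in a conductor-like polarizable continuum model of water and a barrier is counted from the reactant at its lowest located minimum, unless something else is named; the geometries were optimised in that medium too. The calculation gives a barrier that comes to 15.8 kcal/mol above the reactant at its lowest located minimum, in electronic energy at PBE0-D3(BJ)/def2-TZVP//B3LYP-D3(BJ)/ma-def2-SVP (with p functions on hydrogen) in a conductor-like polarizable continuum model of water.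

B: And where does the step end, with the isocyanate and bromide apart?

A: It ends at a reaction energy that comes to -37.3 kcal/mol between the separate, relaxed molecules of the two sides, in electronic energy at PBE0-D3(BJ)/def2-TZVP//B3LYP-D3(BJ)/ma-def2-SVP (with p functions on hydrogen) in a conductor-like polarizable continuum model of water.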